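Let us start with what the forecaster has on the board and what it lacks. It has the two drawn structures, `C[C:5](C)=[C:8](C)[CH:9](O)[O:4]O` and `C[C:5](C)([O:4]O)/[C:8](C)=[CH:9]/O`, the list of bonds that change, and the method and medium. It has no number from the calculation at all.

We can read the structures ourselves. In the reactant the hydroperoxy oxygen O4 sits on C9, and C9 also carries a hydroxy group. C9 is joined to C8, and C8 is doubly bonded to C5, which bears two methyl groups. In the product O4 sits on C5. That means C5-O4 forms and C9-O4 breaks. C8-C5 drops to a single bond, and C9-C8 rises to a double bond. The reacting atoms O4, C5, C8 and C9 close a ring of four atoms at the transition state.

Now the reasoning from the structures alone. The forecaster reasoned that one oxygen atom hopping across three carbons could have no good orbital overlap. It pictured O4 bridging C5 and C9 in a four-centred arrangement, and it expected both carbon-oxygen bonds to be long and weak there. The barrier should then lie above that of ordinary rearrangements through wider rings. The forecaster thought that the two methyl groups on C5 would let that carbon tolerate positive charge. It reasoned that the lone pair of the hydroxy group would do the same service for C9, and it judged the peroxide oxygen to be a reasonable leaving group. These effects were expected to ease the step but not to make it cheap. The forecaster argued that both carbons could support charge comparably and that the net change should be close to thermoneutral, so it expected a central transition state. The forming bond was guessed to be slightly longer than the breaking one.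

We turn to the geometry of the saddle point. The optimised structure has C5-O4 measuring 2.21 Å at the transition state; the forecast of 2.08 Å for C5-O4 was 0.13 Å too short, which counts as a hit. The old bond starts as C9-O4 measuring 1.42 Å at the reactant end of the path, and at the top of the path we find C9-O4 measuring 2.17 Å at the transition state. The forecast of 1.98 Å for C9-O4 was 0.19 Å too short.

Next the height of the climb, and for that we need a convention: barriers are counted from the minimum at the reactant end of the path; unless something else is named they are given in electronic energy, in the gas phase, at ωB97M-V/def2-TZVP//B3LYP-D3(BJ)/def2-SVP. The calculation gives a 50.8 kcal/mol barrier in electronic energy above the minimum at the reactant end of the path at ωB97M-V/def2-TZVP//B3LYP-D3(BJ)/def2-SVP in the gas phase. On this number, the blind forecast of 39.0 kcal/mol for the barrier in electronic energy above the minimum at the reactant end of the path at ωB97M-V/def2-TZVP//B3LYP-D3(BJ)/def2-SVP in the gas phase was 11.8 kcal/mol too low.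

What remains is where on the path the saddle point lies. A word on definitions: bond orders are Wiberg bond orders in the IAO basis and charges are IAO charges, at B3LYP-D3(BJ)/def2-SVP. For the new bond, C5-O4 has made 31% of its change in bond order at the transition state, and for the old one, C9-O4 has made 67% of its change in bond order. The two forming and breaking bonds have made 49% of their change in bond order on average. As to the position, the blind forecast that the transition state would be central holds: the saddle point is central.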